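What is the barrier for this step, `C(c1cc(N2C(c3c(ncnc3N)OCC2)=O)ccc1C#CC(C[C@:4]([NH2+:8]CCC)(OCC(F)(F)F)[O-:3])(C)C)C.c1cc[c:10](=[O:1])[nH:9]c1>>c1nc2OCCN(C(=O)c2c(n1)N)c1ccc(c(c1)CC)C#CC(C[C@:4]([NH:8]CCC)(OCC(F)(F)F)[OH:3])(C)C.c1cc[n:9][c:10](c1)[OH:1]`, and where does H9 sit at the saddle point?

Seeing only these structures, the forecaster thought that separated charges on neighbouring atoms should be very unfavourable in the gas phase.

Let us look at what those charges are. In the substrate, C4 bears O3 with a formal negative charge and N8 with a formal positive charge, and it also carries a trifluoroethoxy group. In the pyridone, H9 is bonded to N9 and O1 is doubly bonded to C10. Two bonds form, O3-H9 and H8-O1, and two break, N8-H8 and N9-H9. The step is a proton relay via 2-pyridone that turns a zwitterionic tetrahedral adduct into the neutral one.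

The forecaster pictured O3 as an alkoxide and N8 as an ammonium. It reasoned that the alkoxide should be a far stronger base than the ring nitrogen anion of the pyridone. The trifluoroethoxy group was thought to damp that basicity only somewhat. The forecaster expected the ammonium to be a strong acid toward O1. It argued that neutralising the charges should make the step strongly downhill. The forecaster judged that little heavy-atom motion should be needed, and that the barrier should be small. It expected zero-point loss in the stretching modes of the moving protons to bring the barrier down further.

For the transition state, the forecaster reasoned that H9 should move first under the pull of the alkoxide. The strong drive downhill should argue for an early position, but the forecaster thought that the stronger bond to oxygen should pull the other way. It concluded that H9 should lie almost centrally between N9 and O3, slightly nearer O3.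

Now the calculation. Both energies and geometries were computed with a neural network potential, OrbMol v2. For the energies below, gas-phase free energy (1 atm, 298 K, low modes after Grimme) is meant, counted from the path's first minimum; in that minimum the molecules lie together as one complex.

How high is the climb, then? The computation shows a barrier that comes to 2.1 kcal/mol. The blind guess of 3.0 kcal/mol for the barrier ended up 0.9 kcal/mol too high. A single arrangement and conformer of the partners was followed, and a lower one is not ruled out.

Next, the geometry, one proton at a time. Begin with H8, bonded to N8 in the reactant, which has N8-H8 of length 1.05 Å at the reactant end of the path. The saddle point shows N8-H8 at 1.18 Å in the transition structure next to an H8-O1 distance of 1.33 Å at the transition state. The product has H8-O1 of length 1.00 Å in the path's last minimum.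

GFN2-xTB gave the bond orders, of Wiberg's kind. In those terms H8 shows an N8-H8 bond order of 0.56 at the saddle and an H8-O1 bond order of 0.32. The two carbon-oxygen bonds show a C4-O3 bond order of 1.14 and an O1-C10 bond order of 1.33. On the other proton, the same picture shows an N9-H9 bond order of 0.42 and an O3-H9 bond order of 0.45.

Now the lengths around H9, bonded to N9 in the reactant, which has N9-H9 measuring 1.05 Å at the start of the path. The optimised saddle point has an N9-H9 distance of 1.29 Å at the saddle point. The forecast of 1.25 Å for N9-H9 ended up 0.04 Å too short.

For the bond to O3, the product has O3-H9 of length 0.99 Å at the path's product end. The transition state has O3-H9 measuring 1.19 Å in the transition structure. The forecast of 1.22 Å for O3-H9 ended up 0.03 Å too long. The potential imitates ωB97M-V with def2-TZVPD. The energy of the saddle point was lowered by three tenths of a kcal/mol, a shift fitted to DFT on related steps.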